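`CC(C)(C)[C:4]1=[C:8](c2ccncc2)[C:10](=[O:2])[C:3](=[O:7])[O:1]1`

Start with what hangs where on this ring. The drawn ring has five atoms. A tert-butyl group sits on C4 and a pyridyl ring sits on C8, and those two carbons share the ring double bond. C10 carries the ketone oxygen O2, and beside it C3 carries the carbonyl oxygen O7. The ring oxygen O1 links C3 back to C4, so C3 stands between O1 and C10.

The reaction as drawn is `CC(C)(C)[C:4]1=[C:8](c2ccncc2)[C:10](=[O:2])[C:3](=[O:7])[O:1]1>>CC(C)(C)[C:4]([C:8](c1ccncc1)=[C:10]=[O:2])=[O:1].[C-:3]#[O+:7]`. The step drawn here, read from left to right, is a loss of carbon monoxide from a furan-2,3-dione to an alpha-oxoketene. Two bonds break, O1-C3 and C3-C10, and C3 leaves with O7. In the open chain that stays behind, O1-C4 rises to a double bond, C8-C4 drops to a single bond and C10-C8 rises to a double bond; in the departing carbon monoxide, C3-O7 rises to a triple bond.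

From the structures the forecaster expected the two ring bonds at C3 to break with unequal progress. The forecaster reasoned that C3-C10 should go first, because it joins two carbonyl carbons. It thought that C3 would then be held by O1 and O7, and that both oxygens would support it with their lone pairs. The forecaster argued that breaking O1-C3 first would leave a poorer fragment. The forecaster expected O1-C3 to go next as the departing carbon slid away. Even so, the forecaster pictured one continuous stage. The forecaster assumed a reaction close to thermoneutral, so it expected the transition state midway. The forecaster judged the barrier from the release of a small stable molecule.

Now the calculation. The level is B3LYP-D3(BJ)/def2-SVP in the gas phase and the energies are given in electronic energy, unless something else is named; a barrier is counted from the minimum at the reactant end of the path. Bond orders are Wiberg bond orders in the IAO basis. The two bonds to watch are O1-C3 and C3-C10. 2% into the stretch of the path in which the bonds change, the electronic energy at B3LYP-D3(BJ)/def2-SVP in the gas phase stands at 6.7 kcal/mol above the minimum at the reactant end of the path; O1-C3 is 1.47 Å long (bond order 0.89), C3-C10 is 1.63 Å long (0.83).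

Where does the transition state lie? The transition state comes at 54% of the stretch of the path in which the bonds change. The atoms to read there are C3 and its two ring neighbours, O1 and C10. 54% into the stretch of the path in which the bonds change, the electronic energy at B3LYP-D3(BJ)/def2-SVP in the gas phase stands at 34.0 kcal/mol above the minimum at the reactant end of the path; O1-C3 is 2.12 Å long (bond order 0.21), C3-C10 is 2.17 Å long (0.29).

For the climb, the calculation gives a barrier of 34.0 kcal/mol in electronic energy above the minimum at the reactant end of the path at B3LYP-D3(BJ)/def2-SVP in the gas phase. Beside that figure stands a barrier of 33.7 kcal/mol in electronic energy above the minimum at the reactant end of the path at ωB97M-V/def2-TZVP//B3LYP-D3(BJ)/def2-SVP in the gas phase. As to the height of the climb, the blind forecast of 31.0 kcal/mol for the barrier in electronic energy above the minimum at the reactant end of the path at B3LYP-D3(BJ)/def2-SVP in the gas phase came out 3.0 kcal/mol too low. The blind forecast that the transition state would be central does not hold: judged by how far the bond changes have come, the transition state is late.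

Do O1-C3 and C3-C10 change together or one after the other? The forecast that C3-C10 would change before O1-C3 along the path has the numbers leaning against it: they put O1-C3 ahead at the transition state, though not by enough on every measure for a firm call. The forecast that the path would run in one stage holds: the path runs in one stage.

The point at 54% of the stretch of the path in which the bonds change is not the path's end: its energy stands 11.6 kcal/mol above the minimum at the product end of the path. The step comes to a reaction energy of 22.4 kcal/mol in electronic energy between the minima at the two ends of the path at B3LYP-D3(BJ)/def2-SVP in the gas phase. At this level and between these minima, the step is further uphill than the nearly thermoneutral reaction that the forecaster assumed.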